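`[CH2:4]=[CH2:6].Clc1ccc([C:9](=[O:3])[O:10][OH:7])cc1`

Ethylene brings two bare carbons to this reaction: C4 and C6 carry only hydrogens and share the double bond. On the peracid, O7 is the outer oxygen; it carries H7 and is tied to O10. O10 sits on C9, the carbonyl carbon, which also holds the carbonyl oxygen O3 and a benzene ring with a chlorine on the opposite side. The whole change as drawn is `[CH2:4]=[CH2:6].Clc1ccc([C:9](=[O:3])[O:10][OH:7])cc1>>[CH2:4]1[CH2:6][O:7]1.Clc1ccc([C:9]([OH:3])=[O:10])cc1`.

The step drawn here, read from left to right, is an epoxidation of an alkene by a peracid (the Prilezhaev reaction).

Reading the drawing, C4-O7 and C6-O7 form while O7-O10 breaks. O7-H7 breaks too, and H7-O3 forms. On the acid side O10-C9 rises to a double bond and C9-O3 drops to a single bond, and on the alkene side C4-C6 drops to a single bond. What comes out is the three-membered ring `C1CO1` and the acid `O=C(O)c1ccc(Cl)cc1`.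

The forecaster reasoned that ethylene would be a poor partner without alkyl groups and that the chlorine should trim the barrier a little. The forecaster reasoned that C6-O7 would change before O7-H7, with the proton still on O7 at the saddle. The forecaster expected a central transition state. The forecaster concluded that a proton shift delayed past the saddle would make the single barrier run in two stages.

For the figures that come, unless something else is named, an energy here is an electronic energy at B3LYP-D3(BJ)/def2-SVP in the gas phase and a barrier is counted from the complex of the two partners. Likewise, by bond order is meant the Wiberg bond order in the IAO basis.

The bonds to watch on the climb are C4-O7 and C6-O7. 23% of the way along the stretch of the path in which the bonds change, the electronic energy at B3LYP-D3(BJ)/def2-SVP in the gas phase lies 15.1 kcal/mol above the complex of the two partners; C4-O7 measures 2.25 Å (bond order 0.14), C6-O7 measures 2.26 Å (0.14), H7-O3 measures 1.65 Å (0.13), O7-H7 measures 1.00 Å (0.72), O7-O10 measures 1.63 Å (0.77).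

Where does the transition state lie? The transition state comes at 46% of the stretch of the path in which the bonds change. C4-O7 is the bond to set beside the two bonds on H7. At the transition state, H7-O3 is less advanced than C4-O7, and at the transition state, O7-H7 is less advanced than C4-O7.

Now for the height of that saddle. The step carries a 28.1 kcal/mol barrier in electronic energy above the complex of the two partners at ωB97M-V/def2-TZVP//B3LYP-D3(BJ)/def2-SVP in the gas phase. Along the path itself stands a 19.5 kcal/mol barrier in electronic energy above the complex of the two partners at B3LYP-D3(BJ)/def2-SVP in the gas phase. The blind forecast of 15.0 kcal/mol for the barrier in electronic energy above the complex of the two partners at B3LYP-D3(BJ)/def2-SVP in the gas phase lies 4.5 kcal/mol under the calculated value.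

On its place along the path, the blind forecast that the transition state would be central does not hold: at the transition state the several forming and breaking bonds stand, on average, at 30% of their change in bond order; under 40% counts as early and over 60% as late, so it is early; the per cent of the stretch measures something else, the place on the way.

The bonds to look at now are O7-H7 and H7-O3. 74% of the way along the stretch of the path in which the bonds change, the electronic energy at B3LYP-D3(BJ)/def2-SVP in the gas phase lies 9.9 kcal/mol above the complex of the two partners; C4-O7 measures 1.78 Å (bond order 0.66), C6-O7 measures 1.79 Å (0.65), H7-O3 measures 1.45 Å (0.30), O7-H7 measures 1.11 Å (0.56), O7-O10 measures 2.08 Å (0.19).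

The path goes on beyond the point at 74% of that stretch: the energy there is still 68.3 kcal/mol above the minimum at the product end of the path. The calculation gives a reaction energy that comes to -58.4 kcal/mol in electronic energy between the minima at the two ends of the path at B3LYP-D3(BJ)/def2-SVP in the gas phase.

Do the bonds change together or one after the other? Along the path C4-O7 and C6-O7 change together, and along the path H7-O3 and O7-H7 change together. Along the path O7-O10 changes before H7-O3. As to the sequence, the blind forecast that C6-O7 would change before O7-H7 along the path has the numbers leaning for it: they put C6-O7 ahead, though not by enough on every measure for a firm call. The forecast that the path would run in two stages does not hold: along the path the bonds change in one stage.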